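Let us put the reactant on the board, `C[N:2](CO)[O:1][CH:6](C)C`, and beside it the product, `C[N+:2](CO)([O-:1])[CH:6](C)C`. We read the groups off the drawing. N2 carries a methyl group, a hydroxymethyl group and the oxygen O1. O1 in turn is bonded to C6, the central carbon of an isopropyl group, so C6 holds two methyl groups and one hydrogen. N2 is neutral here and has three substituents.

In the product the isopropyl carbon sits on nitrogen. N2 now has four substituents and a formal positive charge, and O1 is bonded to N2 alone and has a formal negative charge. The methyl and hydroxymethyl groups on N2 are where they were. The link between N2 and O1 is drawn as a single bond on both sides.

So the bookkeeping is brief. C6-O1 breaks. C6-N2 forms. The carbon moves from one atom to its direct neighbour, and N2, O1 and C6 are the three atoms to keep an eye on.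

What do we want to know? How high does the energy go on the way? Where on the path does the transition state lie? And at that place, which of the two changing bonds has come further?

Two conventions go on the corner of the board, and then we walk the path. For energies, unless something else is named, an energy here is an electronic energy at B3LYP-D3(BJ)/def2-SVP in the gas phase, and a barrier is counted from the minimum at the reactant end of the path. For bonding, the bond orders are of Wiberg's kind, in the IAO basis.

We start in the middle of the stretch and look at how C6 stands between its two partners, the oxygen it is attached to in the reactant and the nitrogen it is attached to in the product. In the calculation, 49% into the stretch of the path in which the bonds change, the electronic energy at B3LYP-D3(BJ)/def2-SVP in the gas phase stands at 70.2 kcal/mol above the minimum at the reactant end of the path; C6-N2 is 1.99 Å long (bond order 0.31), C6-O1 is 1.97 Å long (0.42).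

Now the saddle point itself, and we ask where it lies. On this path the transition state comes at 55% of the stretch of the path in which the bonds change. Read through the bonds, judged by how far the bond changes have come, the transition state is central. As for the two bonds there, at the transition state, C6-O1 is further along than C6-N2. Each bond also has its own marker on the path: C6-O1 reaches half of its change at 45% of the stretch of the path in which the bonds change, and C6-N2 reaches half of its change at 60% of that stretch. And for the shape of the whole profile, the path has a single stage.

How high is the top? The computed path shows a barrier of 70.8 kcal/mol in electronic energy above the minimum at the reactant end of the path at B3LYP-D3(BJ)/def2-SVP in the gas phase. A single-point energy on the same geometries yields a barrier of 71.2 kcal/mol in electronic energy above the minimum at the reactant end of the path at ωB97M-V/def2-TZVP//B3LYP-D3(BJ)/def2-SVP in the gas phase.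

We walk on to the product end of the stretch. There the things to look at are the distance from C6 to N2, what is left between C6 and O1, and where the energy stands. At that end, 98% into the stretch of the path in which the bonds change, the electronic energy at B3LYP-D3(BJ)/def2-SVP in the gas phase stands at 44.9 kcal/mol above the minimum at the reactant end of the path; C6-N2 is 1.75 Å long (bond order 0.79), C6-O1 is 2.18 Å long (0.03).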